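The first thought on seeing the structures would be of a closed loop of atoms, with one end of the molecule reaching round to the other. The step as drawn is `FC(F)(F)O/[CH:6]=[CH:9]/[CH2:1][S:5][C:8]#[N:7]>>FC(F)(F)O[C@@H:6]([N:7]=[C:8]=[S:5])[CH:9]=[CH2:1]`. As drawn, from left to right, this step is a [3,3]-sigmatropic rearrangement of an allylic cyanate or thiocyanate to an isocyanate or isothiocyanate. In the reactant, C1 is a methylene carbon that carries S5 and is joined to C9, and C9 is joined by a double bond to C6. S5 carries the cyano group, made up of C8 and N7. C6 also bears an oxygen that carries the trifluoromethyl group. N7-C6 forms and S5-C1 breaks. C1-C9 rises to a double bond, C9-C6 drops to a single bond, C8-S5 rises to a double bond, and N7-C8 drops from a triple to a double bond. At the transition state the reacting atoms form a ring of six atoms: C1, C9, C6, N7, C8 and S5.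

The forecaster reasoned that the oxygen on C6 would still donate into the alkene despite its trifluoromethyl group. It reasoned that this donation would favour a somewhat dissociative transition state, with cationic character on the allyl fragment and anionic character on the thiocyanate. The forecaster expected the step to run downhill because the product would carry the stronger carbon-nitrogen linkage. It concluded that a downhill step through a loose transition state should lie early. It expected the breaking sulfur-carbon bond to be stretched moderately and the forming nitrogen-carbon bond to be still long. The forecaster thought the donor oxygen would lower the barrier a little.

The calculation locates a saddle point with a single imaginary frequency of 261i cm-1. What are the distances across the ring at this point? The path ends with N7-C6 measuring 1.42 Å at the product end of the path, and the saddle point has N7-C6 measuring 2.12 Å at the transition state. For the forming bond, the forecast of 2.25 Å for N7-C6 was 0.13 Å too long, which counts as a hit. The path starts with S5-C1 measuring 1.88 Å at the reactant end of the path, and the saddle point has S5-C1 measuring 2.68 Å at the transition state. The forecast of 2.55 Å for S5-C1 was 0.13 Å too short, which counts as a hit.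

How far has each bond come at the saddle point? Bond orders are Wiberg bond orders in the IAO basis and charges are IAO charges, at B3LYP-D3(BJ)/def2-SVP. N7-C6 stands at 30% of its change in bond order at the transition state, and S5-C1 stands at 71% of its change in bond order. The two forming and breaking bonds have made 50% of their change in bond order on average. The blind forecast that the transition state would be early does not hold: the transition state is central. S5-C1 is further along than N7-C6 at the transition state, and the optimised structure has a synchronicity of 0.60 at the transition state. The path has a single stage. Of the stretching of the two forming and breaking bonds in the imaginary mode, N7-C6 makes up 70%. In the carbon chain the saddle point has a C1-C9 bond order of 1.59 at the transition state and a C9-C6 bond order of 1.33. Around C8 the same structure has a C8-S5 bond order of 1.53 and an N7-C8 bond order of 2.39.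

The energy of the step remains, and unless something else is named, barriers are counted from the reactant at its lowest located minimum and given in free energy (harmonic, 1 atm), in the gas phase, at ωB97M-V/def2-TZVP//B3LYP-D3(BJ)/def2-SVP. Between the two ends of the path the calculation places a -2.6 kcal/mol reaction energy in free energy (harmonic, 1 atm) between the reactant and the product, each at its lowest located minimum at ωB97M-V/def2-TZVP//B3LYP-D3(BJ)/def2-SVP in the gas phase. The barrier, counted from the reactant at its lowest located minimum, moves by 0.2 kcal/mol on the way from the gas phase into the SMD (solvation model based on density) continuum model of acetonitrile, at B3LYP-D3(BJ)/def2-SVP, in electronic energy: the two values count as about the same. Back in the gas phase, one set of structures, the saddle point and the minima on both sides as optimised at B3LYP-D3(BJ)/def2-SVP, gives a barrier in free energy (harmonic, 1 atm) above the reactant at its lowest located minimum in the gas phase of 20.1 kcal/mol at B3LYP-D3(BJ)/def2-SVP, 21.7 kcal/mol at B3LYP-D3(BJ)/def2-TZVP, 26.0 kcal/mol at M06-2X/6-31G(d), 25.0 kcal/mol at PBE0-D3(BJ)/def2-TZVP and 28.8 kcal/mol at ωB97M-V/def2-TZVP. The blind forecast of 21.0 kcal/mol for the barrier in free energy (harmonic, 1 atm) above the reactant at its lowest located minimum at ωB97M-V/def2-TZVP//B3LYP-D3(BJ)/def2-SVP in the gas phase was 7.8 kcal/mol too low.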